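Fork first: the same two starting structures, and two ways of joining them. `FC(F)(F)[C:4]#[N+:7][O-:1]` has the trifluoromethyl group on C4, a triple bond from C4 to N7, and O1 on N7; as drawn, N7 holds the formal plus charge and O1 the formal minus charge. `C[C:8](C)=[CH:2]C(=O)C(F)(F)F` has a double bond C2-C8, with two methyl groups on C8, and one hydrogen and the trifluoroacetyl group on C2. The labels stay with the atoms across both paths, so C2 is the atom with the trifluoroacetyl group in every line below.

The whole fork comes down to one thing: which end of the double bond meets O1, with C4 taking the other end. The trifluoroacetyl-bearing carbon at carbon path is `FC(F)(F)[C:4]#[N+:7][O-:1].C[C:8](C)=[CH:2]C(=O)C(F)(F)F>>C[C:8]1(C)[O:1][N:7]=[C:4](C(F)(F)F)[C@@H:2]1C(=O)C(F)(F)F`, where C4-C2 forms and O1-C8 forms. The trifluoroacetyl-bearing carbon at oxygen path is `FC(F)(F)[C:4]#[N+:7][O-:1].C[C:8](C)=[CH:2]C(=O)C(F)(F)F>>C[C:8]1(C)[C:4](C(F)(F)F)=[N:7][O:1][C@H:2]1C(=O)C(F)(F)F`, where C4-C8 forms and O1-C2 forms. Each path makes two new bonds and closes a five-membered ring of C4, N7, O1, C2 and C8. On each, C2-C8 drops to a single bond, and C4-N7 is drawn triple on the left and double on the right. In the carbon path's product, the two methyl groups sit on the ring carbon bonded to O1. In the oxygen path's product, the trifluoroacetyl group sits there.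

Open questions: how evenly do the two new bonds grow on each path, how high is each barrier, and what goes with the gap between the barriers?

The two transition states share a shape: the reacting atoms form a ring of five atoms, and the non-reacting carbonyl group on C2 is s-cis, its oxygen on the same side of its bond to C2 as the double bond between C2 and C8. Bond orders are Wiberg bond orders in the IAO basis and charges are IAO charges, at B3LYP-D3(BJ)/def2-SVP. With that convention in hand, the transition state is early in both paths, and the two paths are about the same in the mean share of their change in bond order that the two forming bonds have made and the charge on C4, all at the transition state.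

Now the differences. The carbon path, with C4-C2 and O1-C8 as its new bonds, shows a synchronicity of 0.94 at the transition state of the trifluoroacetyl-bearing carbon at carbon path. Its reacting atoms carry a charge of -0.29 e on O1 at the transition state of the trifluoroacetyl-bearing carbon at carbon path, a charge of -0.24 e on C2 and a charge of 0.14 e on C8.

The oxygen path, with C4-C8 and O1-C2 as its new bonds, shows a synchronicity of 0.73 at the transition state of the trifluoroacetyl-bearing carbon at oxygen path. Which of its two new bonds has come further? At the transition state of the trifluoroacetyl-bearing carbon at oxygen path, C4-C8 is further along than O1-C2. Its reacting atoms carry a charge of -0.24 e on O1 at the transition state of the trifluoroacetyl-bearing carbon at oxygen path, a charge of 0.08 e on C8 and a charge of -0.19 e on C2. Side by side, the synchronicity at the transition state of the trifluoroacetyl-bearing carbon at carbon path, 0.94, is larger than that at the transition state of the trifluoroacetyl-bearing carbon at oxygen path, 0.73.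

How high is each barrier? Unless the sentence names something else, read every energy as electronic energy at ωB97M-V/def2-TZVP on geometries from B3LYP-D3(BJ)/def2-SVP in the gas phase and every barrier as measured from the separated molecules. Going from the trifluoroacetyl-bearing carbon at carbon path to the trifluoroacetyl-bearing carbon at oxygen path raises the barrier in electronic energy above the separated molecules at ωB97M-V/def2-TZVP//B3LYP-D3(BJ)/def2-SVP in the gas phase by 3.0 kcal/mol, from 11.8 kcal/mol to 14.8 kcal/mol. With those two barriers in place, the trifluoroacetyl-bearing carbon at carbon path is favoured over the trifluoroacetyl-bearing carbon at oxygen path, of the paths computed. Beside that gap stands a second computed pair: the barrier in electronic energy above the separated molecules at B3LYP-D3(BJ)/def2-SVP in the gas phase on the trifluoroacetyl-bearing carbon at carbon path, 6.7 kcal/mol, is lower than that on the trifluoroacetyl-bearing carbon at oxygen path, 8.5 kcal/mol. For the drawn products, the calculation has it that the reaction energy in electronic energy between the separate, relaxed molecules of the two sides at ωB97M-V/def2-TZVP//B3LYP-D3(BJ)/def2-SVP in the gas phase on the trifluoroacetyl-bearing carbon at carbon path, -51.6 kcal/mol, is lower than that on the trifluoroacetyl-bearing carbon at oxygen path, -47.0 kcal/mol.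

Back to O1 at the two saddle points: the charge on O1 at the transition state of the trifluoroacetyl-bearing carbon at carbon path, -0.29 e, is more negative than that at the transition state of the trifluoroacetyl-bearing carbon at oxygen path, -0.24 e. Does the charge on O1 at the transition state go along with the barrier here?

In this pair the lower barrier in electronic energy above the separated molecules at ωB97M-V/def2-TZVP//B3LYP-D3(BJ)/def2-SVP in the gas phase goes with the more negative charge on O1 at the transition state.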